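What changes in this ring closure when the group on the diazo carbon is methoxycarbonyl in one case and phenyl in the other?

Let's begin with what the drawings show, before any energy comes in. Here is the methoxycarbonyl member, `COC(=O)[CH:2]=[N+:9]=[N-:4].FC(F)[C:5]#[CH:7]>>COC(=O)[C@@H:2]1[N:9]=[N:4][C:5](C(F)F)=[CH:7]1`, and here is the phenyl member, `c1ccc([CH:2]=[N+:9]=[N-:4])cc1.FC(F)[C:5]#[CH:7]>>FC(F)[C:5]1=[CH:7][C@@H:2](c2ccccc2)[N:9]=[N:4]1`. The alkyne partner is the same in both: C5 bears the difluoromethyl group and C7 bears a hydrogen. In the diazo partner, the carbon C2 is joined to N9, and N9 is joined to the end nitrogen N4. The varied group sits directly on C2, an atom that gains a bond. Two bonds form, C2-C7 and N4-C5, and a ring of five atoms closes. C2-N9 drops to a single bond, and C5-C7 drops from a triple to a double bond.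

Now think like someone who has only those drawings. From the structures one would expect the difluoromethyl group to pull electron density out of the triple bond. The forecaster reasoned that the filled orbital of the dipole, concentrated on C2, would donate into the empty orbital of the alkyne. It reasoned that the ester group would drain electron density from C2 and leave a weaker donor. The forecaster expected the phenyl ring to be a much milder substituent, with C2 a better nucleophile toward C7. The forecaster concluded that the phenyl member would have the lower barrier. It also guessed the size of the gap.

The setting, unless another is named: electronic energy, ωB97M-V/def2-TZVP//B3LYP-D3(BJ)/def2-SVP, the gas phase; a barrier is measured from the separated molecules. On the direction of the effect, the blind forecast that the phenyl member would have the lower barrier holds: the barrier in electronic energy above the separated molecules at ωB97M-V/def2-TZVP//B3LYP-D3(BJ)/def2-SVP in the gas phase for the methoxycarbonyl member, 16.1 kcal/mol, is higher than that for the phenyl member, 12.4 kcal/mol. In the calculation, the barrier in electronic energy above the separated molecules at ωB97M-V/def2-TZVP//B3LYP-D3(BJ)/def2-SVP in the gas phase of the methoxycarbonyl member lies 3.7 kcal/mol above that of the phenyl member. The blind forecast of 4.0 kcal/mol for the gap by which the phenyl member would lie below the other, both barriers taken in electronic energy above the separated molecules at ωB97M-V/def2-TZVP//B3LYP-D3(BJ)/def2-SVP in the gas phase, came out 0.3 kcal/mol too large, which counts as a hit.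

Now let's look at each transition state in turn. The varied group stands on C2. The bond to ask about next is therefore the one that C2 makes, C2-C7. The optimised structures have a C2-C7 distance of 2.19 Å at the transition state of the methoxycarbonyl member and a C2-C7 distance of 2.22 Å at the transition state of the phenyl member. Before we go on to the second forming bond, one note on terms: the bond orders are of Wiberg's kind, in the IAO basis, at B3LYP-D3(BJ)/def2-SVP. Turning to N4-C5 and to how far each bond has come, the two members are about the same in the N4-C5 distance, the share of its change in bond order that C2-C7 has made and the share of its change in bond order that N4-C5 has made, all at the transition state. As for the place of the saddle point along the path, the transition state is early in both members.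

That leaves the end of the step, with the ring closed, where the reaction energy in electronic energy between the separate, relaxed molecules of the two sides at ωB97M-V/def2-TZVP//B3LYP-D3(BJ)/def2-SVP in the gas phase for the methoxycarbonyl member, -50.8 kcal/mol, is higher than that for the phenyl member, -56.4 kcal/mol. Finally, for the barriers on the geometry's own footing, the barrier in electronic energy above the separated molecules at B3LYP-D3(BJ)/def2-SVP in the gas phase for the methoxycarbonyl member, 12.7 kcal/mol, is higher than that for the phenyl member, 9.5 kcal/mol.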